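The bonds to make in `C=CC[N:7]=[N+:4]=[N-:8].C[C:3](C(=O)C(F)(F)F)=[CH2:2]>>C=CC[N:7]1[N:4]=[N:8][C@@:3](C)(C(=O)C(F)(F)F)[CH2:2]1` are two, and both join the two molecules: N7-C2 forms between the allyl-bearing nitrogen of the azide and the methylene end of the alkene, and N8-C3 forms between the bare end nitrogen of the azide and the inner carbon of the alkene. In the same step, N7-N4 drops to a single bond and C2-C3 drops to a single bond; the drawing shows no bond that breaks outright. One partner is allyl azide, a chain of three nitrogens, N7, N4 and N8, with the allyl group on N7, a formal plus charge on the central N4 and a formal minus charge on N8. The other partner is an alkene with a ketone on it: C2 is a plain methylene end with two hydrogens, and C3 carries a methyl group and a carbonyl group, whose carbon holds a trifluoromethyl group. New in the product is a five-membered ring of N7, N4, N8, C3 and C2. The formal charges of the azide are gone, and the ring holds a double bond between N4 and N8. C3 is now a stereocentre, with N8, C2, the methyl group and the carbonyl group around it.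

A card (the numbers of one class's reactions, counted together) of this reaction's class rests on 35 reactions that we have computed ourselves; each is, as drawn, a 1,3-dipolar cycloaddition of an azide to an alkene; without exception they pair an azide with 1,1-dicyanoethene or a 1,1-disubstituted alkene; where a reaction has more than one path, the card counts the one that bonds the substituted carbon of the alkene to the terminal nitrogen of the azide. The setting: electronic energy, ωB97M-V/def2-TZVP//B3LYP-D3(BJ)/def2-SVP, the gas phase; a barrier is measured from the separated molecules. On the card the middle eight tenths of the barriers run from 15.1 kcal/mol to 22.0 kcal/mol, around a median of 17.1 kcal/mol. With each member left out in turn, the median of the others misses its barrier by 2.6 kcal/mol on the mean and comes within two kcal/mol for 51% of them. Made without this reaction, the estimate is 17.1 kcal/mol. This reaction's calculated barrier is 15.0 kcal/mol. The range of eight in ten of the card's barriers has this one at its lower edge, within 0.1 kcal/mol of that end. The estimate missed by 2.1 kcal/mol, too high; that is about as large as the card's mean error of 2.6 kcal/mol. At the saddle point, for N7-C2 the card's middle eight tenths run from 1.92 Å to 2.16 Å, the card's estimate is 2.04 Å, the calculated length 1.99 Å; for N8-C3 the card's middle eight tenths run from 2.17 Å to 2.38 Å, the card's estimate is 2.25 Å, the calculated length 2.37 Å. Which of the two forming bonds is the longer, the estimate has right: N8-C3.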